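What may one claim from a drawing alone? The forecaster pictured `CO[c:6]1[cH:1][cH:4]oc(=O)[cH:5]1.C[C:9]#[C:8]Br>>CO[C:6]1=[CH:1][C@@H:4]2OC(=O)[C@H:5]1[C:8](Br)=[C:9]2C` as the closing of a new ring across C4 and C5 by the two alkyne carbons. As drawn, from left to right, this step is a Diels-Alder reaction of a 2-pyrone with an alkyne. Partner A is `CO[c:6]1[cH:1][cH:4]oc(=O)[cH:5]1`, which bears C1, C4, C5 and C6, and partner B is `C[C:9]#[C:8]Br`, which bears C8 and C9. Two bonds must form, C5-C8 and C4-C9. The methoxy group stands on C6, which is joined to C5 and C1. C4 carries the ring oxygen, and C5 is joined to the carbon of the ring carbonyl. The bromine stands on C8 and the methyl group on C9.

What could tell the two ends apart? The forecaster reasoned that the methoxy group would make C5 the nucleophilic end of the ring, while C4 would be less activated. It reasoned that the bromine would make C8 the more electrophilic alkyne carbon and that the methyl group on C9 would be a weak donor. The forecaster expected C5-C8 to be noticeably shorter than C4-C9 at the transition state, with both bonds still forming. How high should the pass be? The forecaster argued that the alkyne would pay for leaving its linear shape and that the ring would give up stabilisation as C4 and C5 pyramidalize. It reasoned that the methoxy group and the bromine would offer only a partial electronic match against these costs. Where on the path should the pass lie? The forecaster expected a transition state midway along the path because both new bonds should be under way and short of their final length.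

Is there a true saddle point to examine? The optimised structure has a single imaginary frequency of 474i cm-1. Do its two new bonds differ in length? It has a C5-C8 distance of 2.22 Å at the transition state, and the forecast of 2.17 Å for C5-C8 was 0.05 Å too short, which counts as a hit. The other new bond comes with a C4-C9 distance of 2.26 Å, and the forecast of 2.40 Å for C4-C9 was 0.14 Å too long, which counts as a hit. C4-C9 at the transition state, 2.26 Å, is longer than C5-C8, 2.22 Å. What are these distances heading for? The path ends with a C5-C8 distance of 1.52 Å at the product end of the path and a C4-C9 distance of 1.54 Å. What do the frontier orbitals of the two partners offer? The gap from the HOMO of partner A to the LUMO of partner B at B3LYP-D3(BJ)/def2-SVP, 6.8 eV, is larger than the gap from the HOMO of partner B to the LUMO of partner A at B3LYP-D3(BJ)/def2-SVP, 5.6 eV.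

Energies need a convention before they mean anything: energies are given in electronic energy at ωB97M-V/def2-TZVP//B3LYP-D3(BJ)/def2-SVP in the gas phase, unless something else is named, and a barrier is counted from the complex of the two partners. What lies at the end of the path? The calculation has a reaction energy of -30.2 kcal/mol in electronic energy between the minima at the two ends of the path at ωB97M-V/def2-TZVP//B3LYP-D3(BJ)/def2-SVP in the gas phase. The distortion analysis rests on a barrier in electronic energy above the separated molecules at B3LYP-D3(BJ)/def2-SVP in the gas phase that comes to 23.2 kcal/mol. What does each partner pay to reach its shape at the saddle point? The electronic distortion energy of partner A at B3LYP-D3(BJ)/def2-SVP in the gas phase, 18.6 kcal/mol, and that of partner B, 18.2 kcal/mol, are about the same. And what comes back from their contact? The 18.6 kcal/mol of electronic energy to distort partner A, the 18.2 kcal/mol of electronic energy to distort partner B and the electronic interaction energy of -13.6 kcal/mol between them add up to the barrier of 23.2 kcal/mol in electronic energy above the separated molecules at B3LYP-D3(BJ)/def2-SVP in the gas phase. The height that the question asked for is a barrier in electronic energy above the complex of the two partners at ωB97M-V/def2-TZVP//B3LYP-D3(BJ)/def2-SVP in the gas phase that comes to 35.4 kcal/mol. The blind forecast of 27.0 kcal/mol for the barrier in electronic energy above the complex of the two partners at ωB97M-V/def2-TZVP//B3LYP-D3(BJ)/def2-SVP in the gas phase was 8.4 kcal/mol too low.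

One measure remains to be defined: by bond order is meant the Wiberg bond order in the IAO basis, by charge the IAO charge, at B3LYP-D3(BJ)/def2-SVP. What do the bonds look like at the saddle point? The two new ones appear as C5-C8 with a bond order of 0.33 at the transition state and C4-C9 with a bond order of 0.30. Inside the ring stand C6-C1 with a bond order of 1.34, C5-C6 with a bond order of 1.32 and C1-C4 with a bond order of 1.42. The alkyne bond appears as C8-C9 with a bond order of 2.38. And how much of the journey does that represent? C5-C8 stands at 33% of its change in bond order, and C4-C9 stands at 32% of its change in bond order. On average the two forming bonds stand at 32% of their change in bond order. The blind forecast that the transition state would be central does not hold: this is an early transition state.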